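The furan `Cl[c:4]1[cH:5][cH:2][cH:7]o1` carries a chlorine on C4, which sits beside the ring oxygen; C7, on the other side of that oxygen, bears a hydrogen. In the quinone `O=C1[CH:8]=[CH:6]C(=O)C(Cl)=C1` the reacting carbons C6 and C8 each bear a hydrogen and each stand next to a carbonyl group, while the second chlorine sits on the other double bond of that ring.

Which bonds must change? C4-C6 forms and C7-C8 forms, giving `O=C1C=C(Cl)C(=O)[C@@H:6]2[C@H:8]1[C@H:7]1[CH:2]=[CH:5][C@:4]2(Cl)O1`. C4-C5, C2-C7 and C6-C8 each drop to a single bond, and C5-C2 rises to a double bond. The reacting atoms form a ring of six at the transition state, and the path is the exo one.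

What would one expect from the structures alone? The forecaster reasoned that the two carbonyl groups should make the quinone double bond very willing to take up electron density. It reasoned that the furan would have to give up its ring stabilisation on the way. The forecaster thought that the chlorine on C4 should add a penalty to barrier and product alike. The forecaster concluded that the two new single bonds would outweigh that cost in the product.

How high is the climb? For the convention, what follows is electronic energy at ωB97M-V/def2-TZVP on geometries from B3LYP-D3(BJ)/def2-SVP in the gas phase wherever nothing else is named, with each barrier counted from the separated molecules. The saddle point then stands at a barrier of 15.3 kcal/mol in electronic energy above the separated molecules at ωB97M-V/def2-TZVP//B3LYP-D3(BJ)/def2-SVP in the gas phase. On that height, the blind forecast of 17.0 kcal/mol for the barrier in electronic energy above the separated molecules at ωB97M-V/def2-TZVP//B3LYP-D3(BJ)/def2-SVP in the gas phase lies 1.7 kcal/mol over the calculated value and counts as a hit. The blind forecast of -11.0 kcal/mol for the reaction energy in electronic energy between the separate, relaxed molecules of the two sides at ωB97M-V/def2-TZVP//B3LYP-D3(BJ)/def2-SVP in the gas phase lies 2.2 kcal/mol over the calculated value.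

What does the kind of energy change? Zero-point energy is the vibrational energy that a molecule keeps even in its lowest state. For this first correction, going from electronic energy to electronic energy with zero-point energy at B3LYP-D3(BJ)/def2-SVP in the gas phase moves the barrier, counted from the separated molecules, by 1.0 kcal/mol, which counts as about the same. One kind further on, going from electronic energy to enthalpy at B3LYP-D3(BJ)/def2-SVP in the gas phase moves the barrier, counted from the separated molecules, by 0.5 kcal/mol, which counts as about the same. With the free energy, going from electronic energy to free energy (harmonic, 1 atm) at B3LYP-D3(BJ)/def2-SVP in the gas phase raises the barrier, counted from the separated molecules, by 14.5 kcal/mol. With the low modes treated after Grimme, the calculation arrives at a barrier of 30.6 kcal/mol in free energy (low modes after Grimme, 1 atm) above the separated molecules at ωB97M-V/def2-TZVP//B3LYP-D3(BJ)/def2-SVP in the gas phase. At the other standard state the same treatment yields a barrier of 28.7 kcal/mol in free energy (low modes after Grimme, 1 M) above the separated molecules at ωB97M-V/def2-TZVP//B3LYP-D3(BJ)/def2-SVP in the gas phase.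

What do other levels make of the same geometries? Side by side, on the geometries optimised at B3LYP-D3(BJ)/def2-SVP, the saddle point's and those of the minima on both sides, the barrier in electronic energy above the separated molecules in the gas phase comes to 11.7 kcal/mol at B3LYP-D3(BJ)/def2-SVP, 15.9 kcal/mol at B3LYP-D3(BJ)/def2-TZVP, 16.3 kcal/mol at M06-2X/def2-TZVP, 7.6 kcal/mol at PBE0-D3(BJ)/def2-SVP and 15.3 kcal/mol at ωB97M-V/def2-TZVP. Against the geometry's own level, going from B3LYP-D3(BJ)/def2-SVP to B3LYP-D3(BJ)/def2-TZVP//B3LYP-D3(BJ)/def2-SVP, in electronic energy in the gas phase, raises the barrier, counted from the separated molecules, by 4.2 kcal/mol. With another functional, going from B3LYP-D3(BJ)/def2-SVP to M06-2X/def2-TZVP//B3LYP-D3(BJ)/def2-SVP, in electronic energy in the gas phase, raises the barrier, counted from the separated molecules, by 4.6 kcal/mol. Finally, going from B3LYP-D3(BJ)/def2-SVP to PBE0-D3(BJ)/def2-SVP//B3LYP-D3(BJ)/def2-SVP, in electronic energy in the gas phase, lowers the barrier, counted from the separated molecules, by 4.1 kcal/mol.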